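I start with what is drawn. The reactant is `CC(=O)[NH:6]/[CH:3]=[C:8](/C)C#N`. N6 carries an acetyl group and one hydrogen. N6 is bonded to C3, which has one hydrogen. C3 is double-bonded to C8. C8 carries a methyl group and a cyano group.

The product is `CC(=O)[N@H+:6]1[CH-:3][C@@:8]1(C)C#N`. There N6, C3 and C8 make a three-membered ring. N6 has a formal positive charge and C3 a formal negative one. The bond N6-C8 forms. The bond C8-C3 drops to a single bond. That is the whole step as drawn.

What would one think from the structures alone? The forecaster reasoned that the lone pair on the nitrogen is shared with the acetyl carbonyl and that the nitrogen should be a poor nucleophile. It reasoned that the negative charge would end on a carbon with no group to steady it, while the cyano group would stand on the other carbon. The forecaster thought that nothing would ease the separation of charge in the product. The forecaster judged that the product would be a shallow minimum, so the saddle point should lie close to it. It expected the saddle point to come late, with the new bond largely made. The forecaster pictured one continuous motion, with the nitrogen expected to swing over while the pi bond gives way and with no resting place expected on the way. The forecaster concluded that the barrier should be very high, like the price of a pi bond lost with nothing gained in return.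

Now I walk the path. I fix my conventions before anything else. On energies: unless something else is named, an energy here is an electronic energy at B3LYP-D3(BJ)/def2-SVP in the gas phase, and a barrier is counted from the minimum at the reactant end of the path. On the bonding measures: the charges are IAO charges and the bond orders are of Wiberg's kind, in the IAO basis.

I watch the distance between the nitrogen and the carbon with the cyano group. In the calculation, 48% into the stretch of the path in which the bonds change, the electronic energy at B3LYP-D3(BJ)/def2-SVP in the gas phase stands at 88.1 kcal/mol above the minimum at the reactant end of the path; N6-C8 is 1.91 Å long (bond order 0.36).

Where is the top? I ask for it directly: the transition state lies at 65% of the stretch of the path in which the bonds change. The climb comes out as a 91.0 kcal/mol barrier in electronic energy above the minimum at the reactant end of the path at B3LYP-D3(BJ)/def2-SVP in the gas phase. A second level on the same geometries gives an 89.1 kcal/mol barrier in electronic energy above the minimum at the reactant end of the path at ωB97M-V/def2-TZVP//B3LYP-D3(BJ)/def2-SVP in the gas phase.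

I step past the top and look at the same bond again. The computed path shows that 74% into the stretch of the path in which the bonds change, the electronic energy at B3LYP-D3(BJ)/def2-SVP in the gas phase stands at 90.3 kcal/mol above the minimum at the reactant end of the path; N6-C8 is 1.72 Å long (bond order 0.64).

Now the accounts. On the height: the blind forecast of 58.0 kcal/mol for the barrier in electronic energy above the minimum at the reactant end of the path at B3LYP-D3(BJ)/def2-SVP in the gas phase was 33.0 kcal/mol too low. The blind forecast that the transition state would be late holds: judged by how far the bond changes have come, the transition state is late. As for the course of the path, the forecast that the path would run in one stage holds: along the path the bonds change in one stage.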